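The forecaster reasoned from a single impression: a cyanate ester would be turning into a cumulated isocyanate, and that product should be the stabler arrangement. What do the drawn structures allow anyone to say before any number is known? The reactant `Fc1cccc(/[CH:9]=[CH:7]/[CH2:3][O:5][C:4]#[N:1])c1` carries a cyanate group on a methylene carbon, C3, through the oxygen O5. C3 is joined to C7, C7 is doubly bonded to C9, and C9 bears the fluorophenyl ring. In the product `Fc1cccc([C@@H:9]([N:1]=[C:4]=[O:5])[CH:7]=[CH2:3])c1` the nitrogen sits on C9 and the vinyl group ends in C3. So N1-C9 forms and O5-C3 breaks. C3-C7 rises to a double bond. C7-C9 drops to a single bond, N1-C4 drops from a triple to a double bond, and C4-O5 rises to a double bond. The atoms N1, C4, O5, C3, C7 and C9 close the loop in which all of this happens.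

From the release of energy that it foresaw, the forecaster inferred that the transition state would be early. It pictured the breaking bond as stretched only somewhat at that point, and it expected the forming bond to be still long. The forecaster argued further that C9 is benzylic, so that any positive character arising there could spread into the ring. It thought that the nitrogen and oxygen of the cyanate fragment would take up the matching negative character. This polar help should bring the barrier down, the forecaster reasoned. It also assumed that the linear cyanate unit would need only slight distortion to reach the cyclic arrangement. On both counts it expected an easy shift, and it guessed a value for the barrier and one distance for each of the two bonds.

What has to be known to test any of this? The geometry of the saddle point comes up before the energies. The reacting atoms form a ring of six atoms there. How far apart are nitrogen and the benzylic carbon? The optimised structure has N1-C9 measuring 2.50 Å at the transition state, against N1-C9 measuring 1.45 Å at the product end of the path. On that distance, the blind forecast of 2.20 Å for N1-C9 at the transition state is 0.30 Å shorter than the calculated value.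

The next question is how far the oxygen has left its carbon. The path starts with O5-C3 measuring 1.48 Å at the reactant end of the path, and the saddle point shows O5-C3 measuring 2.10 Å at the transition state. The forecast of 1.95 Å for O5-C3 is 0.15 Å shorter than the calculated value and counts as a hit.

Distances alone do not say what remains of a bond, and a second measure is needed; here the charges are IAO charges and the bond orders are of Wiberg's kind, in the IAO basis, at B3LYP-D3(BJ)/def2-SVP. By that measure the calculation finds a bond order of 0.30 for O5-C3 at the transition state and a bond order of 0.15 for N1-C9. In the allyl part it finds a bond order of 1.46 for C3-C7 and a bond order of 1.46 for C7-C9. Does the path pause anywhere? In the calculation, along the path the bonds change in one stage, and along the path N1-C9 lags behind O5-C3.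

How high is the saddle point? An energy needs its convention stated beforehand: barriers are counted from the reactant at its lowest located minimum; unless something else is named they are given in electronic energy, in the gas phase, at ωB97M-V/def2-TZVP//B3LYP-D3(BJ)/def2-SVP. Across the whole step the computed balance is a reaction energy of -23.8 kcal/mol in electronic energy between the separate, relaxed molecules of the two sides at ωB97M-V/def2-TZVP//B3LYP-D3(BJ)/def2-SVP in the gas phase. The climb itself comes out as a barrier of 18.4 kcal/mol in electronic energy above the reactant at its lowest located minimum at ωB97M-V/def2-TZVP//B3LYP-D3(BJ)/def2-SVP in the gas phase. As to that height, the blind forecast of 17.0 kcal/mol for the barrier in electronic energy above the reactant at its lowest located minimum at ωB97M-V/def2-TZVP//B3LYP-D3(BJ)/def2-SVP in the gas phase lies 1.4 kcal/mol under the calculated value and counts as a hit.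

One question is left: where along the way from reactant to product does the saddle point stand? Counted bond by bond, O5-C3 has covered 65% of the way to its product bond order at the transition state, while N1-C9 has covered 16% of the way to its product bond order. For the pair, the two forming and breaking bonds have made 40% of their change in bond order on average. Regarding the placement, the blind forecast that the transition state would be early does not hold: this is a central transition state.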